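`[CH:7]#[N+:8][CH2-:6].FC(F)(F)c1cccc(C[C:3]#[CH:2])c1`

Student: What has to happen for these two molecules to become the ring on the right?

Tutor: Let us begin with the bonds. C7-C3 has to form, and C6-C2 has to form as well. Nothing drawn has to break outright. Here is the step as drawn: `[CH:7]#[N+:8][CH2-:6].FC(F)(F)c1cccc(C[C:3]#[CH:2])c1>>FC(F)(F)c1cccc(C[C:3]2=[CH:2][CH2:6][N:8]=[CH:7]2)c1`. As drawn, from left to right, this step is a 1,3-dipolar cycloaddition of a nitrile ylide to an alkyne.

Read the left side atom by atom. One partner is a chain of three heavy atoms: C7 carries one hydrogen and is joined by a triple bond to N8, and N8 is joined by a single bond to C6. N8 bears the formal positive charge, and C6, a methylene end, bears the formal negative charge. The other partner ends in a triple bond between C3 and C2. C2 carries one hydrogen, and C3 carries a methylene group that links it to a benzene ring, with the trifluoromethyl group in the meta position to that methylene group.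

Now read the right side. C3 is joined to C7 and C2 is joined to C6, so the chain and the alkyne carbons have closed into a ring. C3 and C2 share a double bond, and C7 shares a double bond with N8. The drawn product holds a five-membered ring with one nitrogen atom. The benzene ring and the trifluoromethyl group are drawn alike on both sides.

Now we walk the path from the two partners to the ring. One convention for the walk: energies are given in electronic energy at B3LYP-D3(BJ)/def2-SVP in the gas phase and a barrier is counted from the complex of the two partners, unless something else is named. And one for the bonds: by bond order is meant the Wiberg bond order in the IAO basis, by charge the IAO charge.

Where does the transition state lie? 27% of the stretch of the path in which the bonds change lies before the transition state. Early or late is judged here by the bond orders: on average the two forming bonds have come 21% of their way at the transition state (early under 40%, late over 60%), which makes it early; the place on the way, in per cent of the stretch, is a second measure. Keep your eye on C7 and C3, and on C6 and C2. At 27% of the stretch of the path in which the bonds change, the electronic energy at B3LYP-D3(BJ)/def2-SVP in the gas phase is 13.2 kcal/mol above the complex of the two partners, with C7-C3 at 2.47 Å (bond order 0.21), C6-C2 at 2.42 Å (0.23).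

How high is that transition state? The calculation gives a 13.2 kcal/mol barrier in electronic energy above the complex of the two partners at B3LYP-D3(BJ)/def2-SVP in the gas phase. Beside it stands a 13.7 kcal/mol barrier in electronic energy above the complex of the two partners at ωB97M-V/def2-TZVP//B3LYP-D3(BJ)/def2-SVP in the gas phase. The path runs in one stage.

What do C7-C3 and C6-C2 look like near the close of that stretch? At 98% of the stretch of the path in which the bonds change, the electronic energy at B3LYP-D3(BJ)/def2-SVP in the gas phase is 72.7 kcal/mol below the complex of the two partners, with C7-C3 at 1.61 Å (bond order 1.00), C6-C2 at 1.62 Å (0.98). At 98% of that stretch the path is not yet at its end: the energy there lies 12.6 kcal/mol above the minimum at the product end of the path. The step has a reaction energy that comes to -85.3 kcal/mol in electronic energy between the minima at the two ends of the path at B3LYP-D3(BJ)/def2-SVP in the gas phase.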